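Student: How high is the barrier when the carboxamide group in `[H]/N=C(\[C-]=[NH2+])C(N)=O` shifts to the neighbouring carbon, and what does the transition state look like?

Tutor: Let me begin where a forecaster began who saw only the drawn structures. The forecaster thought at once of an intramolecular shift of the carboxamide group from one carbon to the next. Here is the reaction with its labels: `[H]/N=[C:6](\[C-:4]=[NH2+:9])[C:7](N)=O>>N=[C:6]=[C:4]([C:7](N)=O)[NH2:9]`. As drawn, the amide carbon C7 is bonded to C6, and C6 is bonded to C4. C4 carries the formal negative charge, and its neighbour N9 carries the formal positive charge. In the product both formal charges are gone, C4-N9 has dropped from a double to a single bond, C7 is attached to C4, and C6 is the middle atom of a cumulated pair of double bonds. Two bonds have to change hands. C7-C4 forms. C7-C6 breaks. The three carbons C4, C6 and C7 make up a ring of three atoms at the transition state.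

Now the reasoning toward the guesses. The forecaster reasoned that C4 would act as the nucleophile and that the carbonyl carbon C7 would be the electrophile within its reach. It pictured C4 attacking C7 while the bond from C7 to C6 stretched. The forecaster argued that a carbonyl group should migrate to an anionic neighbour readily, since its pi system could take up the incoming electron pair. The forecaster expected the step to release much energy, because the charges would be quenched in a neutral product. From that the forecaster inferred that the transition state should look like the reactant. The breaking bond was expected to be stretched only a little, and the forming bond was expected to be still long. On the barrier, the forecaster reasoned that the two reacting carbons would already be held next to each other and that charge separation would be relieved along the whole path. The forecaster held that the three-centre geometry and the lost delocalisation would cost something, so it expected a height that could be crossed without much trouble.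

Next, the calculation, geometry first. It starts from C7-C6 at 1.53 Å at the reactant end of the path, and it ends with C7-C4 at 1.50 Å at the product end of the path. In between, the saddle point shows 2.00 Å for C7-C4 and 1.98 Å for C7-C6 at the transition state. It has a single imaginary frequency of 552i cm-1, and of the stretching of the two forming and breaking bonds in the imaginary mode, C7-C4 makes up 58%.

Lengths are one view of the bridging carbon, and bond orders are another. A word on definitions: bond orders are Wiberg bond orders in the IAO basis and charges are IAO charges, at B3LYP-D3(BJ)/def2-SVP. The calculation gives C7-C4 with a bond order of 0.34 at the transition state and C7-C6 with a bond order of 0.37. Measured against the two ends of the path, C7-C4 has covered 34% of the way to its product bond order, while C7-C6 has covered 62% of the way to its product bond order. On average, the two forming and breaking bonds have made 48% of their change in bond order on average. As for the course of the path, along the path the bonds change in one stage. The charges can be asked about too. The calculation puts C4 with a charge of -0.21 e at the reactant end of the path and then C4 with a charge of -0.11 e at the transition state.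

Now your question about the height can be taken up. A convention comes before any energy: what follows is electronic energy at M06-2X/def2-TZVP on geometries from B3LYP-D3(BJ)/def2-SVP in the gas phase wherever nothing else is named, with each barrier counted from the minimum at the reactant end of the path. For the climb the calculation gives a barrier of 30.3 kcal/mol in electronic energy above the minimum at the reactant end of the path at M06-2X/def2-TZVP//B3LYP-D3(BJ)/def2-SVP in the gas phase. For the whole step it gives a reaction energy of -19.8 kcal/mol in electronic energy between the minima at the two ends of the path at M06-2X/def2-TZVP//B3LYP-D3(BJ)/def2-SVP in the gas phase.

That leaves the guesses, one at a time. On the height: the blind forecast of 18.0 kcal/mol for the barrier in electronic energy above the minimum at the reactant end of the path at M06-2X/def2-TZVP//B3LYP-D3(BJ)/def2-SVP in the gas phase came out 12.3 kcal/mol too low. On the forming bond: the blind forecast of 1.98 Å for C7-C4 at the transition state came out 0.02 Å too short, which counts as a hit. On the breaking bond: the forecast of 1.68 Å for C7-C6 came out 0.30 Å too short. On where the saddle point lies along the path: the blind forecast that the transition state would be early does not hold: the transition state is central.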